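On seeing `[CH2:3]=[C:6](Br)/[CH:8]=[CH:2]\[CH3:5]` beside `[CH2:5]=[CH:2]/[CH:8]=[C:6](\[CH3:3])Br`, the forecaster thought of a hydrogen shift along a diene. A hydrogen of the methyl carbon C5 would travel to the terminal methylene carbon C3. The forecaster pictured a cyclic arrangement with the migrating hydrogen as the bridge between the two chain ends. It reasoned that the step would run without an intermediate. The forecaster judged that the cis double bond should bring the two ends within reach of each other.

What does the drawing itself require? With labels the reaction reads `Br[C:6](=[CH2:3])/[CH:8]=[CH:2]\[CH3:5]>>Br/[C:6]([CH3:3])=[CH:8]/[CH:2]=[CH2:5]`. H5-C5 breaks. H5-C3 forms. C5-C2 rises to a double bond and C8-C6 does likewise. C2-C8 drops to a single bond, and so does C6-C3. The bromine stays on C6 on both sides of the arrow.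

What would the bromine do? The forecaster reasoned that it should take no part in the bonding changes. It thought that the product alkene should be the better substituted one, so the step should release some energy. The forecaster argued that this should leave the new bond to C3 somewhat longer than the failing bond to C5 at the saddle point. It expected the hydrogen to be shared almost equally between the two carbons, so the guess for the transition state was central. As to the height, the forecaster reasoned that the climb would be costly because the hydrogen has to pass between carbons that are not bonded to each other. It thought that the bromine would neither steady a charge nor alter the character of the step.

A sceptic wants the distances before anything else. Where does the hydrogen start, and where does it end? The optimised structures have H5-C5 at 1.10 Å at the reactant end of the path, and then H5-C3 at 1.10 Å at the product end of the path. How far has it travelled at the top? On the side of the new bond the saddle point shows H5-C3 at 1.44 Å at the transition state. For this distance, the forecast of 1.46 Å for H5-C3 was 0.02 Å too long, which counts as a hit. On the other side of the hydrogen stands H5-C5 at 1.43 Å. The forecast of 1.40 Å for H5-C5 was 0.03 Å too short, which counts as a hit.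

Lengths alone do not tell how much bonding is left, and a measure has to be named for that: bond orders are Wiberg bond orders in the IAO basis and charges are IAO charges, at B3LYP-D3(BJ)/def2-SVP. In the calculation the hydrogen carries a bond order of 0.45 for H5-C3 at the transition state and a bond order of 0.47 for H5-C5. What of the carbon chain? The two outer bonds come with a bond order of 1.38 for C5-C2 and a bond order of 1.38 for C6-C3. The two inner ones come with a bond order of 1.43 for C8-C6 and a bond order of 1.46 for C2-C8. Counted as progress, H5-C3 has covered 48% of the way to its product bond order, and H5-C5 has covered 51% of the way to its product bond order. The same analysis yields a synchronicity of 0.97 at the transition state. On the place of the saddle point along the way, the blind forecast that the transition state would be central holds: this is a central transition state.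

Does charge pile up on the travelling atom or on the two carbons that hand it over? The hydrogen is found as H5 with a charge of 0.14 e at the reactant end of the path and as H5 with a charge of 0.15 e at the transition state. The carbon that gives it up appears as C5 with a charge of -0.39 e at the reactant end of the path and as C5 with a charge of -0.35 e at the transition state. The carbon that receives it appears as C3 with a charge of -0.30 e at the reactant end of the path and as C3 with a charge of -0.36 e at the transition state.

Only now do energies matter, and an energy means nothing until its convention is fixed: the level is ωB97M-V/def2-TZVP//B3LYP-D3(BJ)/def2-SVP in the gas phase and the energies are given in electronic energy, unless something else is named; a barrier is counted from the minimum at the reactant end of the path. What separates the two ends of the path? The computed answer is a reaction energy in electronic energy between the minima at the two ends of the path at ωB97M-V/def2-TZVP//B3LYP-D3(BJ)/def2-SVP in the gas phase that comes to -0.2 kcal/mol. Does a surrounding medium change the climb? In the continuum treatment, going from the gas phase to the SMD (solvation model based on density) continuum model of acetonitrile at B3LYP-D3(BJ)/def2-SVP, in electronic energy, moves the barrier, counted from the reactant at its lowest located minimum, by 0.1 kcal/mol, which counts as about the same. How high is the climb itself, and how much does the choice of functional weigh? One cheaper functional gives a barrier in electronic energy above the minimum at the reactant end of the path at PBE0-D3(BJ)/def2-TZVP//B3LYP-D3(BJ)/def2-SVP in the gas phase that comes to 32.2 kcal/mol. Another gives a barrier in electronic energy above the minimum at the reactant end of the path at M06-2X/6-31G(d)//B3LYP-D3(BJ)/def2-SVP in the gas phase that comes to 36.8 kcal/mol. The reference treatment arrives at a barrier in electronic energy above the minimum at the reactant end of the path at ωB97M-V/def2-TZVP//B3LYP-D3(BJ)/def2-SVP in the gas phase that comes to 37.2 kcal/mol. Against that figure, the blind forecast of 36.0 kcal/mol for the barrier in electronic energy above the minimum at the reactant end of the path at ωB97M-V/def2-TZVP//B3LYP-D3(BJ)/def2-SVP in the gas phase was 1.2 kcal/mol too low, which counts as a hit.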